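`CC/[CH:2]=[CH:4]/[CH:7]=[CH2:6].CO/[CH:1]=[CH:5]/C#N`

An ethyl group sits on C2, one end of the four-carbon chain C2, C4, C7, C6, and the other end, C6, is a bare methylene end. In the second partner, C1 carries a methoxy group and C5 carries a cyano group. The two partners meet in `CC/[CH:2]=[CH:4]/[CH:7]=[CH2:6].CO/[CH:1]=[CH:5]/C#N>>CC[C@H:2]1[CH:4]=[CH:7][CH2:6][C@@H:1](OC)[C@@H:5]1C#N`.

The step drawn here, read from left to right, is a Diels-Alder reaction.

Which bonds change? Two bonds form, C6-C1 and C2-C5, and a ring of six atoms closes. C1-C5, C2-C4 and C6-C7 drop to single bonds, and C7-C4 rises to a double bond.

What might the structures lead one to expect? From these structures one would expect the cyano group on C5 alone to make the alkene a good partner for the diene. The forecaster reasoned that the methoxy group on C1 would push electron density back into the double bond and blunt its electrophilicity. The forecaster reasoned that the ethyl group on C2 would raise the donor character of the diene a little. The barrier should lie above that of a simple cyano-substituted alkene and below that of an unactivated alkene. The forecaster thought that two pi bonds becoming two sigma bonds in a new ring would make the step strongly downhill. Substituents on both partners should trim that gain a little.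

How high is the barrier? Unless something else is named, an energy here is an electronic energy at ωB97M-V/def2-TZVP on geometries from B3LYP-D3(BJ)/def2-SVP in the gas phase and a barrier is counted from the separated molecules. The calculation finds a barrier of 24.8 kcal/mol in electronic energy above the separated molecules at ωB97M-V/def2-TZVP//B3LYP-D3(BJ)/def2-SVP in the gas phase. The blind forecast of 21.0 kcal/mol for the barrier in electronic energy above the separated molecules at ωB97M-V/def2-TZVP//B3LYP-D3(BJ)/def2-SVP in the gas phase proved 3.8 kcal/mol too low.

What happens to that number as the kind of energy changes? Zero-point energy brings a barrier of 26.1 kcal/mol in electronic energy with zero-point energy above the separated molecules at ωB97M-V/def2-TZVP//B3LYP-D3(BJ)/def2-SVP in the gas phase. For enthalpy the figure is a barrier of 25.4 kcal/mol in enthalpy above the separated molecules at ωB97M-V/def2-TZVP//B3LYP-D3(BJ)/def2-SVP in the gas phase. Harmonic free energy gives a barrier of 39.1 kcal/mol in free energy (harmonic, 1 atm) above the separated molecules at ωB97M-V/def2-TZVP//B3LYP-D3(BJ)/def2-SVP in the gas phase.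

The treatment of low modes after Grimme places each vibration's entropy between that of a harmonic oscillator and that of a free rotor, closer to the rotor the softer the vibration, while zero-point energy and enthalpy stay harmonic. This treatment yields a barrier of 39.9 kcal/mol in free energy (low modes after Grimme, 1 atm) above the separated molecules at ωB97M-V/def2-TZVP//B3LYP-D3(BJ)/def2-SVP in the gas phase. The standard state comes next, with a barrier of 37.2 kcal/mol in free energy (harmonic, 1 M) above the separated molecules at ωB97M-V/def2-TZVP//B3LYP-D3(BJ)/def2-SVP in the gas phase and a barrier of 38.0 kcal/mol in free energy (low modes after Grimme, 1 M) above the separated molecules at ωB97M-V/def2-TZVP//B3LYP-D3(BJ)/def2-SVP in the gas phase.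

From where is the count made? The partners also form a complex, and this minimum is a second zero. The calculation there has a barrier of 27.3 kcal/mol in electronic energy above the complex of the two partners at ωB97M-V/def2-TZVP//B3LYP-D3(BJ)/def2-SVP in the gas phase. The same zero carries a barrier of 30.3 kcal/mol in free energy (low modes after Grimme, 1 atm) above the complex of the two partners at ωB97M-V/def2-TZVP//B3LYP-D3(BJ)/def2-SVP in the gas phase. Counted from the complex of the two partners the barrier in electronic energy at B3LYP-D3(BJ)/def2-SVP in the gas phase is 3.7 kcal/mol higher than counted from the separated molecules. One caution: in a basis of this size each partner borrows the other's basis functions once the two are close, which lowers the complex and the transition state by a few kcal/mol against the separated molecules (basis-set superposition).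

Where does the step lead? The path closes with a reaction energy that comes to -31.3 kcal/mol in electronic energy between the minima at the two ends of the path at ωB97M-V/def2-TZVP//B3LYP-D3(BJ)/def2-SVP in the gas phase. A second value is a reaction energy that comes to -25.8 kcal/mol in electronic energy between the minima at the two ends of the path at B3LYP-D3(BJ)/def2-SVP in the gas phase. The overall balance stands at a reaction energy that comes to -40.0 kcal/mol in electronic energy between the separate, relaxed molecules of the two sides at ωB97M-V/def2-TZVP//B3LYP-D3(BJ)/def2-SVP in the gas phase. The blind forecast of -36.0 kcal/mol for the reaction energy in electronic energy between the separate, relaxed molecules of the two sides at ωB97M-V/def2-TZVP//B3LYP-D3(BJ)/def2-SVP in the gas phase proved 4.0 kcal/mol too high.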